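`C[C-:9](C)/[O+:3]=[N:7]/O.[CH4:4]`

Let us start with the bonds. C9-C4 forms and N7-H4 forms, while C4-H4 breaks. On the board we have `C[C-:9](C)/[O+:3]=[N:7]/O` and methane, `[CH4:4]`, and they end as `C[C:9](C)([O:3][NH:7]O)[CH3:4]`. As drawn, C9 carries the negative formal charge and two methyl groups, O3 carries the positive charge and sits between C9 and N7, and N7 also holds a hydroxyl group. Methane gives up both parts of one carbon-hydrogen bond: the methyl carbon C4 goes to C9, and H4 goes to N7. In the product C9 is a carbon with three methyl groups and O3, and all formal charges are gone.

Now we count the atoms that take part. C9, O3 and N7 come from one molecule, H4 and C4 from the other, and at the saddle point these reacting atoms form a ring of five atoms.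

What is open for us? How high does this saddle point lie above the two separate molecules? And what does that height come to when we keep our structures and ask another level for the energies?

Before any energy goes on the board we fix our convention: the level is B3LYP-D3(BJ)/def2-SVP in the gas phase and the energies are given in electronic energy, unless something else is named; a barrier is counted from the separated molecules.

For the height of the saddle point itself, with the saddle point and the minima on both sides kept as optimised at B3LYP-D3(BJ)/def2-SVP, the barrier in electronic energy above the separated molecules in the gas phase comes to 26.9 kcal/mol at B3LYP-D3(BJ)/def2-SVP, 31.9 kcal/mol at B3LYP/def2-SVP and 28.4 kcal/mol at M06-2X/def2-TZVP.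

Next we write each of the other two levels against the geometry's own, and we begin with the one that bears the same functional name. For that one, in electronic energy in the gas phase, the change from B3LYP-D3(BJ)/def2-SVP to B3LYP/def2-SVP//B3LYP-D3(BJ)/def2-SVP raises the barrier, counted from the separated molecules, by 5.0 kcal/mol.

We turn then to the remaining level, where in electronic energy in the gas phase, the change from B3LYP-D3(BJ)/def2-SVP to M06-2X/def2-TZVP//B3LYP-D3(BJ)/def2-SVP raises the barrier, counted from the separated molecules, by 1.4 kcal/mol.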